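In `C/[N:5]=[N+:2](\C)[N-:8]C(=O)C(F)(F)F.Br[C:1]#[CH:9]>>C[N:5]1[N:2](C)[N:8](C(=O)C(F)(F)F)[CH:9]=[C:1]1Br`, N5 carries a methyl group and so does the central N2, while N8 carries the trifluoroacetyl group. N2 bears the formal positive charge of the three-nitrogen chain and N8 its formal negative charge. On the other partner, C1 bears the bromine and C9 a hydrogen atom. Each end of the chain meets one alkyne carbon: in the product N5 is joined to C1 and N8 to C9, so two bonds form and a ring closes. That ring holds five atoms, three of them nitrogen and two of them carbon. N5-N2 drops to a single bond, and C1-C9 is drawn triple in the reactant and double in the product. The formal charges of the chain are absent from the product as drawn.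

The step drawn here, read from left to right, is a 1,3-dipolar cycloaddition of an azimine to an alkyne.

The drawing leaves the height of the saddle point between these two ends open. How high is it? From which starting point is that height counted, and how does the figure respond when the electronic method changes on the same geometries?

Barriers are counted from the separated molecules; unless something else is named they are given in electronic energy, in the gas phase, at ωB97M-V/def2-TZVP//B3LYP-D3(BJ)/def2-SVP. For this saddle point the calculation arrives at a barrier in electronic energy above the separated molecules at ωB97M-V/def2-TZVP//B3LYP-D3(BJ)/def2-SVP in the gas phase that comes to 11.9 kcal/mol.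

That figure has its zero at the two molecules apart from each other. The reactant end of the path offers a second starting point, the complex that the two partners form. The same saddle point then carries a barrier in electronic energy above the complex of the two partners at ωB97M-V/def2-TZVP//B3LYP-D3(BJ)/def2-SVP in the gas phase that comes to 17.0 kcal/mol. Both figures describe one and the same structure at the top of the path, and the zero is what differs between them. The two zeros can also be compared at the level on which the geometries were optimised. Counted from the complex of the two partners the barrier in electronic energy at B3LYP-D3(BJ)/def2-SVP in the gas phase is 7.8 kcal/mol higher than counted from the separated molecules. Keep basis-set superposition in mind: with a double-zeta basis, partners that sit close use each other's basis functions, so the complex and the saddle point both come out a few kcal/mol too low relative to the separated molecules.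

Next comes the level of theory, with the geometries held fixed. What does each method make of the same structures? On the geometries optimised at B3LYP-D3(BJ)/def2-SVP, the saddle point's and those of the minima on both sides, the barrier in electronic energy above the separated molecules in the gas phase comes to 5.9 kcal/mol at B3LYP-D3(BJ)/def2-SVP, 8.1 kcal/mol at M06-2X/6-31G(d), 10.1 kcal/mol at PBE0-D3(BJ)/def2-TZVP, 9.4 kcal/mol at ωB97X-D/def2-SVP and 11.9 kcal/mol at ωB97M-V/def2-TZVP.

Each of these figures can also be read as a shift against the level of the geometries themselves. Going from B3LYP-D3(BJ)/def2-SVP to M06-2X/6-31G(d)//B3LYP-D3(BJ)/def2-SVP, in electronic energy in the gas phase, raises the barrier, counted from the separated molecules, by 2.2 kcal/mol. Likewise, going from B3LYP-D3(BJ)/def2-SVP to ωB97X-D/def2-SVP//B3LYP-D3(BJ)/def2-SVP, in electronic energy in the gas phase, raises the barrier, counted from the separated molecules, by 3.5 kcal/mol. In the same way, going from B3LYP-D3(BJ)/def2-SVP to PBE0-D3(BJ)/def2-TZVP//B3LYP-D3(BJ)/def2-SVP, in electronic energy in the gas phase, raises the barrier, counted from the separated molecules, by 4.2 kcal/mol.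

Where, finally, does the step lead once the ring has closed? The step has a reaction energy of -54.3 kcal/mol in electronic energy between the minima at the two ends of the path at ωB97M-V/def2-TZVP//B3LYP-D3(BJ)/def2-SVP in the gas phase. The path shows a reaction energy of -54.9 kcal/mol in electronic energy between the minima at the two ends of the path at B3LYP-D3(BJ)/def2-SVP in the gas phase.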